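In `FC(F)(F)O[C@@H:4]([CH:3]=[CH2:1])[O:6][C:2]#[N:9]>>FC(F)(F)O/[CH:4]=[CH:3]/[CH2:1][N:9]=[C:2]=[O:6]`, what does it take to make N9-C1 and to break O6-C4?

As drawn, from left to right, this step is a [3,3]-sigmatropic rearrangement of an allylic cyanate or thiocyanate to an isocyanate or isothiocyanate.

N9-C1 is the one bond that forms, and O6-C4 is the one bond that breaks. Four further bonds among the reacting atoms change their order, and the reactant shows where each of them lies.

Look at the reactant `[CH2:1]=[CH:3][C@@H:4]([O:6][C:2]#[N:9])OC(F)(F)F`. C4 is a stereocentre carrying four different partners: a hydrogen, the oxygen of the trifluoromethoxy group, O6 and C3. C3 is joined by a double bond to C1, the methylene end of the molecule. O6 is bonded to C2, and C2 is joined to N9 by a triple bond, so N9 is a terminal atom with no other partner. Read along the bonds, the atoms C1, C3, C4, O6, C2 and N9 make an open chain, with C1 and N9 at its two ends. At the saddle point these six reacting atoms form a ring.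

Now take the remaining bonds one at a time. C2-O6 rises to a double bond. C4-C3 rises to a double bond. C3-C1 drops to a single bond. N9-C2, drawn triple in the reactant, is drawn double in the product.

What is new in the product `[O:6]=[C:2]=[N:9][CH2:1]/[CH:3]=[CH:4]/OC(F)(F)F` is an isocyanate group on the methylene C1 and an alkene drawn trans, whose C4 keeps its hydrogen and the trifluoromethoxy oxygen. C4 is no longer a stereocentre.

B3LYP-D3(BJ)/def2-SVP, gas phase, for energies, geometries and harmonic frequencies alike; in this class one molecule passes through the saddle point, and both barriers count from the reactant at its lowest located minimum. Zero-point energy is what a molecule's vibrations keep at absolute zero; a barrier takes in its change from starting point to saddle point. 12.3 kcal/mol in electronic energy, 11.5 kcal/mol with zero-point energy: a correction of -0.8 kcal/mol. Over 168 counted reactions of the class: a median of -0.9 kcal/mol, -1.4 kcal/mol to -0.6 kcal/mol for four in five. Taking 0.9 kcal/mol off the electronic barrier of each of these reactions gave the one with zero-point energy to within 0.5 kcal/mol in at least four cases in five: the margin to keep. 12.3 kcal/mol less 0.9 kcal/mol leaves 11.4 kcal/mol; computed: 11.5 kcal/mol; the gap, 0.1 kcal/mol, lies inside the margin.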